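In the six-membered ring of `O=c1o[cH:7][cH:2][cH:4][cH:5]1`, C7 is bonded to the ring oxygen and C5 to the ring carbonyl carbon, with C2 and C4 between them. In `COC[C:8](C(=O)OC)=[CH2:1]`, C8 bears a methyl ester group and a methoxymethyl group, and its double-bond partner C1 is an unsubstituted methylene end. The step as drawn is `O=c1o[cH:7][cH:2][cH:4][cH:5]1.COC[C:8](C(=O)OC)=[CH2:1]>>COC[C@@:8]1(C(=O)OC)[C@H:7]2OC(=O)[C@H:5]([CH:4]=[CH:2]2)[CH2:1]1`. The step drawn here, read from left to right, is a Diels-Alder reaction of a 2-pyrone with an alkene. Two bonds form, C5-C1 and C7-C8. C1-C8, C7-C2 and C4-C5 drop to single bonds and C4-C2 rises to a double bond. A new ring closes through C7, C2, C4, C5, C1 and C8, while the ring oxygen and the carbonyl carbon remain as a bridge between C7 and C5. C8 ends up as a quaternary centre.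

The forecaster reasoned that the ester group on C8 would polarise the double bond and make C1 the more electrophilic end. The forecaster argued that the new quaternary centre at C8 would hold C7-C8 back, so that C5-C1 should change first. The path should run in one stage, with no intermediate. The transition state should be central. The forecaster inferred a barrier height from the moderate activation of the alkene and the electron-poor ring.

For the two new bonds, by bond order is meant the Wiberg bond order in the IAO basis. For the energies, barriers are counted from the complex of the two partners; unless something else is named they are given in electronic energy, in the gas phase, at B3LYP-D3(BJ)/def2-SVP. The atoms to watch are C5 and C1 on one side, C7 and C8 on the other. 26% into the stretch of the path in which the bonds change, the electronic energy at B3LYP-D3(BJ)/def2-SVP in the gas phase stands at 14.5 kcal/mol above the complex of the two partners; C5-C1 is 2.39 Å long (bond order 0.17), C7-C8 is 2.53 Å long (0.11).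

Where does the transition state lie? The transition state comes at 50% of the stretch of the path in which the bonds change. On the position of that point: the blind forecast that the transition state would be central holds: the two forming bonds have made 40% of their change in bond order at the transition state, on average: by that measure (under 40% early, over 60% late) it is central; where it lies on the way, in per cent of the stretch, is another measure.

How high does the transition state stand? The calculation gives a barrier of 22.4 kcal/mol in electronic energy above the complex of the two partners at ωB97M-V/def2-TZVP//B3LYP-D3(BJ)/def2-SVP in the gas phase. Beside it stands a barrier of 19.5 kcal/mol in electronic energy above the complex of the two partners at B3LYP-D3(BJ)/def2-SVP in the gas phase. The blind forecast of 22.0 kcal/mol for the barrier in electronic energy above the complex of the two partners at B3LYP-D3(BJ)/def2-SVP in the gas phase lies 2.5 kcal/mol over the calculated value.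

In what order do C5-C1 and C7-C8 change? C5-C1 is half changed at 52% of the stretch of the path in which the bonds change, and C7-C8 is half changed at 60% of that stretch. The blind forecast that C5-C1 would change before C7-C8 along the path has the numbers leaning in its favour: they put C5-C1 ahead, though not by enough on every measure for a firm call. As for the shape of the path, the forecast that the path would run in one stage holds: the path runs in one stage.

Turning again to the atoms C5, C1, C7 and C8, 74% into the stretch of the path in which the bonds change, the electronic energy at B3LYP-D3(BJ)/def2-SVP in the gas phase stands at 10.3 kcal/mol above the complex of the two partners; C5-C1 is 1.83 Å long (bond order 0.78), C7-C8 is 2.04 Å long (0.62). The point at 74% of that stretch is not the path's end: its energy stands 27.4 kcal/mol above the minimum at the product end of the path. The step has a reaction energy of -17.1 kcal/mol in electronic energy between the minima at the two ends of the path at B3LYP-D3(BJ)/def2-SVP in the gas phase.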